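Look first at what sits on the reacting atoms. In `[CH2:3]=[CH:7]/[CH:9]=[CH:8]/OC` a methoxy group stands on C8, at one end of the four-carbon chain, and the other end, C3, is a bare methylene. In `[CH2:1]=[C:4](C)C=O` the carbon C4 carries a methyl group and a formyl group, and C1 is again a bare methylene. The step as drawn is `CO/[CH:8]=[CH:9]/[CH:7]=[CH2:3].C[C:4](C=O)=[CH2:1]>>CO[C@@H:8]1[CH:9]=[CH:7][CH2:3][CH2:1][C@@:4]1(C)C=O`.

As drawn, from left to right, this step is a Diels-Alder reaction.

What has to change? Two bonds form, C3-C1 and C8-C4, and a ring of six atoms closes. C7-C9 rises to a double bond, while C3-C7, C9-C8 and C1-C4 each drop to a single bond. The transition state on this path is exo, with the formyl group s-cis to the reacting C1-C4 double bond.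

What would you expect from the groups alone? The forecaster reasoned that the methoxy group would raise the diene's highest occupied orbital and that the formyl group would lower the dienophile's empty one. That match should bring the barrier below the one of the unsubstituted parent pair. The forecaster also reasoned that C3-C1 would run ahead of C8-C4 and that this should help too. The methyl group on C4 should work against this, since it would blunt the pull of the formyl group. It guessed a barrier from that balance. The forecaster reasoned that two pi bonds turning into two sigma bonds would release energy. It expected the quaternary centre at C4 and the lost conjugation of the formyl group to give back part of that.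

So how high is the barrier? To speak of energies at all, fix the terms: the level is ωB97M-V/def2-TZVP//B3LYP-D3(BJ)/def2-SVP in the gas phase, the energies are given in electronic energy and a barrier is counted from the separated molecules, unless something else is named. For this saddle point the calculation gives an 18.6 kcal/mol barrier above the separated molecules, in electronic energy at ωB97M-V/def2-TZVP//B3LYP-D3(BJ)/def2-SVP in the gas phase. The blind forecast of 15.5 kcal/mol for the barrier in electronic energy above the separated molecules at ωB97M-V/def2-TZVP//B3LYP-D3(BJ)/def2-SVP in the gas phase turned out 3.1 kcal/mol too low.

From where do you count? Two partners can also start from the complex they form, which gives a 17.4 kcal/mol barrier above the complex of the two partners, in electronic energy at ωB97M-V/def2-TZVP//B3LYP-D3(BJ)/def2-SVP in the gas phase. Now stay with the geometry's own level for one comparison. The barrier in electronic energy at B3LYP-D3(BJ)/def2-SVP in the gas phase counted from the complex of the two partners and that counted from the separated molecules lie 0.3 kcal/mol apart, which counts as about the same. Keep basis-set superposition in mind: with a double-zeta basis, partners that sit close use each other's basis functions, so the complex and the saddle point both come out a few kcal/mol too low relative to the separated molecules.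

What happens when the same geometries meet other levels? Take them side by side. The barrier in electronic energy above the separated molecules in the gas phase, always with the saddle point and the minima on both sides as optimised at B3LYP-D3(BJ)/def2-SVP, comes to 10.2 kcal/mol at B3LYP-D3(BJ)/def2-SVP, 19.3 kcal/mol at B3LYP/6-31G(d), 16.2 kcal/mol at ωB97X-D/6-311+G(d,p), 14.5 kcal/mol at ωB97X-D/def2-SVP and 18.6 kcal/mol at ωB97M-V/def2-TZVP. Now measure each against the geometry's own level. With B3LYP-D3(BJ)/def2-SVP as the reference, B3LYP/6-31G(d)//B3LYP-D3(BJ)/def2-SVP gives a barrier, counted from the separated molecules, that is 9.1 kcal/mol higher, in electronic energy in the gas phase. Next, with B3LYP-D3(BJ)/def2-SVP as the reference, ωB97X-D/6-311+G(d,p)//B3LYP-D3(BJ)/def2-SVP gives a barrier, counted from the separated molecules, that is 6.0 kcal/mol higher, in electronic energy in the gas phase. And finally, with B3LYP-D3(BJ)/def2-SVP as the reference, ωB97X-D/def2-SVP//B3LYP-D3(BJ)/def2-SVP gives a barrier, counted from the separated molecules, that is 4.3 kcal/mol higher, in electronic energy in the gas phase.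

What does a continuum around the molecules do? Start with toluene. At B3LYP-D3(BJ)/def2-SVP, in electronic energy, a conductor-like polarizable continuum model of toluene in place of the gas phase moves the barrier, counted from the separated molecules, by 0.3 kcal/mol: the two values count as about the same. Then, at B3LYP-D3(BJ)/def2-SVP, in electronic energy, the SMD (solvation model based on density) continuum model of toluene in place of the gas phase moves the barrier, counted from the separated molecules, by 0.3 kcal/mol: the two values count as about the same. Now turn to acetonitrile. At B3LYP-D3(BJ)/def2-SVP, in electronic energy, a conductor-like polarizable continuum model of acetonitrile in place of the gas phase moves the barrier, counted from the separated molecules, by 0.6 kcal/mol: the two values count as about the same. Then, at B3LYP-D3(BJ)/def2-SVP, in electronic energy, the SMD (solvation model based on density) continuum model of acetonitrile in place of the gas phase moves the barrier, counted from the separated molecules, by 0.4 kcal/mol: the two values count as about the same.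

Where does the step lead? The path closes with a -34.2 kcal/mol reaction energy between the minima at the two ends of the path, in electronic energy at ωB97M-V/def2-TZVP//B3LYP-D3(BJ)/def2-SVP in the gas phase. The same minima show a -29.6 kcal/mol reaction energy between the minima at the two ends of the path, in electronic energy at B3LYP-D3(BJ)/def2-SVP in the gas phase. The two sides come to a -37.8 kcal/mol reaction energy between the separate, relaxed molecules of the two sides, in electronic energy at ωB97M-V/def2-TZVP//B3LYP-D3(BJ)/def2-SVP in the gas phase. The blind forecast of -37.0 kcal/mol for the reaction energy in electronic energy between the separate, relaxed molecules of the two sides at ωB97M-V/def2-TZVP//B3LYP-D3(BJ)/def2-SVP in the gas phase turned out 0.8 kcal/mol too high, which counts as a hit.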